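`c1ccc([C:8]2=[CH:5][C@@H:1]3O[C@H:6]2[CH:7]=[CH:9]3)nc1>>[CH:9]#[CH:7].c1ccc(-[c:8]2[cH:6]o[cH:1][cH:5]2)nc1`

`c1cc([C:8]2=[CH:5][C@@H:1]3O[C@H:6]2[CH:7]=[CH:9]3)co1>>[CH:9]#[CH:7].c1cc(-[c:8]2[cH:6]o[cH:1][cH:5]2)co1`

Read from left to right, both reactions drawn here are of one class: each is a retro-Diels-Alder loss of an alkyne from a 7-oxanorbornadiene to a furan.

The core is the same in the 2-pyridyl member and the 3-furyl member: a bicycle with bridgeheads C1 and C6, joined by three bridges. One bridge is the ring oxygen alone, one is C5 and C8, and one is C7 and C9, the last two each drawn with a double bond. In both reactions, C6-C7 and C1-C9 break. C9-C7 rises to a triple bond. C6-C8 rises to a double bond, C5-C1 rises to a double bond, and C8-C5 drops to a single bond. The oxygen stays bonded to C1 and C6, and the five-membered ring of C1, C5, C8, C6 and oxygen becomes the furan.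

The one change is the group on C8: in the 2-pyridyl member it is joined through the ring carbon next to nitrogen, in the 3-furyl member through a ring carbon one atom removed from oxygen. C8 is an end of both C6-C8 and C8-C5, and it stands directly next to C6, which loses C6-C7. Both reactions give ethyne from C9 and C7, plus a furan carrying the group on C8.

A barrier means, for both members, the height above the reactant at its lowest located minimum; all barriers here are electronic energies in the gas phase; each structure is the one optimised at B3LYP-D3(BJ)/def2-SVP, whatever the level of its energy; gaps of 1.0 kcal/mol or less are left uncalled.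

For the 2-pyridyl member the barrier at M06-2X/def2-TZVP is 37.9 kcal/mol, for the 3-furyl member it is 39.6 kcal/mol; the gap is 1.7 kcal/mol, and the lower barrier is the 2-pyridyl member's.

The 2-pyridyl member comes to a barrier of 41.5 kcal/mol at ωB97M-V/def2-TZVP, the 3-furyl member to one of 42.9 kcal/mol; between the two lies a gap of 1.4 kcal/mol, the 2-pyridyl member being the lower.

Going from M06-2X/def2-TZVP to ωB97M-V/def2-TZVP, the barrier of the 2-pyridyl member moves by +3.6 kcal/mol, that of the 3-furyl member by +3.3 kcal/mol; the 3-furyl member's barrier less the 2-pyridyl member's makes a gap of +1.7 kcal/mol before the change and of +1.4 kcal/mol after, a move of 0.3 kcal/mol.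

For the 202 pairs counted in this class, which 157 reactions make up, 3.9 kcal/mol is the median size of a barrier's move and 0.2 kcal/mol that of a gap's; eight of ten gaps move by 0.4 kcal/mol or less; the order that is called at M06-2X/def2-TZVP, in 83 pairs, stands at ωB97M-V/def2-TZVP in 77, is turned round in none and is too close to call in 6; the count holds this pair too.

Should a further pair of this class come up, take the gap at M06-2X/def2-TZVP as the estimate of the gap at ωB97M-V/def2-TZVP, usually to within 0.4 kcal/mol; the barriers themselves move at least twice as far: 3.9 kcal/mol in the median against 0.2 kcal/mol; none of these numbers says how accurate either level is.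

For this pair the gap's move is 0.3 kcal/mol: within the 0.4 kcal/mol of eight in ten; and the order stands: the lower barrier is the 2-pyridyl member's at M06-2X/def2-TZVP and at ωB97M-V/def2-TZVP.

How often such an estimate holds was counted on some computed cases of the class; for further cases it may hold less often.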